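How far along its path does the saddle point of this step lie, and does the step go with the others of its class?

Start from the drawing and from what sits on the reacting atoms: `CC/[C:5](C)=[S+:8]/[O-:7].C[C:1]#[C:6]Br>>CC[C@@:5]1(C)[S:8][O:7][C:1](C)=[C:6]1Br`. In the left-hand molecule, C5 carries an ethyl group and a methyl group and no hydrogen, and a double bond joins it to S8. S8 has a formal positive charge and carries O7, which has a formal negative charge and bears no other group. The molecule is neutral as a whole, and its three reacting atoms run in a chain: C5, S8, O7. Both alkyl groups stand at the carbon end of that chain. The right-hand molecule is a small alkyne. A triple bond joins C1 and C6, C1 carries a methyl group, and C6 carries a bromine atom. Each alkyne carbon therefore bears one substituent, and the two substituents differ.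

As drawn, from left to right, this step is a 1,3-dipolar cycloaddition of a sulfine (a thiocarbonyl oxide) to an alkyne.

Now follow the atoms across the arrow. Two bonds form, and each joins one partner to the other. C5-C6 is a new bond from the carbon end of the sulfine to the alkyne carbon that bears bromine. O7-C1 is a new bond from the oxygen end of the sulfine to the alkyne carbon that bears the methyl group. S8, in the middle of the chain, takes up no new bond. No bond breaks outright. C5-S8 drops to a single bond, and C6-C1 drops from a triple to a double bond. Between S8 and O7 the drawing has a single bond on both sides of the arrow, and the formal charges on these two atoms are gone in the product.

At the saddle point, the reacting atoms C5, S8, O7, C1 and C6 form a ring of five atoms.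

The substituents themselves stay where they were. In the product, C5 has four different neighbours: the ethyl group, the methyl group, S8 and C6. The drawing marks it as a stereocentre. C1 bears its methyl group and O7, and C6 bears its bromine atom and C5. Neither partner holds a ring as drawn, and the product does.

At B3LYP-D3(BJ)/def2-SVP in the gas phase: electronic energies, counted from the complex of the two partners; a bond's progress is the share made of its change in Wiberg bond order between the path's two ends. The step has a barrier of 21.1 kcal/mol and a reaction energy of -57.5 kcal/mol. The saddle point in numbers: C5-C6 2.31 Å (bond order 0.29) and O7-C1 2.17 Å (bond order 0.27). The 405 steps of its class, computed alike, have a median of 30% for how far the two forming bonds have come at the saddle point, and eight of ten lie between 28% and 31%; here it is 28% on the mean: this step lies at the lower edge of that span, within a point of its end. Halved at the median of their reaction energies, -57.5 kcal/mol, these steps show a median of 29% at the saddle points of the more downhill half and of 30% in the other half: within a point of each other: in this class the two halves do not part; this step is of the more downhill half. From class to class: of the 87 classes computed alike, the third whose median reaction energies are the most downhill (-107.9 kcal/mol to -31.5 kcal/mol) has its classes' saddle points at a median of 27%, the middle third 39%, the third at the uphill end (-9.5 kcal/mol to +39.7 kcal/mol) 51%; this step's class, at -57.5 kcal/mol, is of the first third; for related steps textbooks know this direction, the more downhill the earlier the saddle point, as the Hammond postulate. A next step of this step's class has 2 points to allow for around the class's median: eight of ten or more of its steps keep within that. A basis as small as def2-SVP describes oxidised sulfur poorly. With the geometries unchanged, a better level, ωB97M-V/def2-TZVP, gives this step a barrier of 27.7 kcal/mol and a reaction energy of -50.5 kcal/mol. At ωB97M-V/def2-TZVP the median reaction energy for this step's class would be about -50 kcal/mol in place of -57.5 kcal/mol.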